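`N#Cc1cccc([N:6]=[N+:5]=[N-:7])c1.C1C[CH:2]=[CH:3]O1`

Student: Which bonds change when this azide adds to this ring, and how high is the climb?

Tutor: Begin with the two bonds that have to be made, N6-C2 and N7-C3, and read them off the reaction as drawn: `N#Cc1cccc([N:6]=[N+:5]=[N-:7])c1.C1C[CH:2]=[CH:3]O1>>N#Cc1cccc([N:6]2[N:5]=[N:7][C@H:3]3OCC[C@@H:2]23)c1`. As drawn, from left to right, this step is a 1,3-dipolar cycloaddition of an azide to an alkene.

Take the azide. Its three nitrogens stand in a chain, N6, N5, N7, with a positive formal charge on N5 and a negative one on N7. N6 carries the benzene ring, and that ring also bears the cyano group, placed meta to N6. Now the partner. It is a ring of five atoms holding one oxygen, and its only double bond joins C2 and C3. C3 is bonded to the ring oxygen, and C2 is bonded to a methylene group.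

So the two ends of the nitrogen chain reach for the two alkene carbons: N6 goes to C2, and N7 goes to C3. N5 gains no new partner. C2-C3 drops to a single bond. N6-N5 drops to a single bond. The formal charges on N5 and N7 are gone from the drawn product. On the right of the arrow, N6, N5, N7, C3 and C2 make up a new five-membered ring, which shares C2 and C3 with the oxygen ring. The cyano group stays as drawn.

That is all the drawing can tell you. To follow the atoms along the path, two conventions are needed. Here the level is B3LYP-D3(BJ)/def2-SVP in the gas phase, energies are told in electronic energy and a barrier is measured from the complex of the two partners, save where something else is named. By bond order is meant the Wiberg bond order in the IAO basis.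

Keep your eye on the pairs N6 and C2, N7 and C3. 2% into the stretch of the path in which the bonds change, the electronic energy at B3LYP-D3(BJ)/def2-SVP in the gas phase stands at 12.4 kcal/mol above the complex of the two partners; N6-C2 is 2.56 Å long (bond order 0.05), N7-C3 is 2.58 Å long (0.06).

Where does the transition state lie? The transition state is reached at 41% of the stretch of the path in which the bonds change.

How far have the forming bonds come there? Early or late is judged here by the bond orders: on average the two forming bonds have come 34% of their way at the transition state (early under 40%, late over 60%), which makes it early; the place on the way, in per cent of the stretch, is a second measure.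

How high does the energy stand at that point? The calculation gives a 20.8 kcal/mol barrier at B3LYP-D3(BJ)/def2-SVP in the gas phase, in electronic energy, above the complex of the two partners. Beside it stands a 25.8 kcal/mol barrier at ωB97M-V/def2-TZVP//B3LYP-D3(BJ)/def2-SVP in the gas phase, in electronic energy, above the complex of the two partners.

The path runs in one stage.

Return now to N6 and C2, and to N7 and C3. 96% into the stretch of the path in which the bonds change, the electronic energy at B3LYP-D3(BJ)/def2-SVP in the gas phase stands at 12.2 kcal/mol below the complex of the two partners; N6-C2 is 1.63 Å long (bond order 0.87), N7-C3 is 1.56 Å long (0.91). From the point at 96% of that stretch the energy has 11.7 kcal/mol yet to fall to the minimum at the product end of the path. The step comes out with a -23.9 kcal/mol reaction energy at B3LYP-D3(BJ)/def2-SVP in the gas phase, in electronic energy, between the minima at the two ends of the path.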